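`COC(C[CH2:2][N+:7]#[C-:1])OC`

The bond C2-C1 has to form and the bond C2-N7 has to break. In `COC(C[CH2:2][N+:7]#[C-:1])OC` the methylene carbon C2 is bonded to N7, which carries the formal positive charge, while C1 is the terminal atom and carries the formal negative charge. In `COC(C[CH2:2][C:1]#[N:7])OC` C2 is bonded to C1, N7 is the terminal atom, and neither of them carries a formal charge. C1 and N7 are joined by a triple bond on both sides of the arrow, and the two methoxy groups on the carbon at the other end of the chain appear unchanged. The step drawn here, read from left to right, is a rearrangement of an isocyanide to a nitrile. The chain has to move its point of attachment from N7 to C1 within a single molecule.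

Two questions are open. How high does the saddle point of this step lie above the reactant, and what energy separates the two sides of the arrow? A third question concerns the answers themselves: how far do they differ from one level of theory to another? The saddle point and the minima on both sides were optimised at B3LYP-D3(BJ)/def2-SVP, and each further level is a single point on those structures. The level is B3LYP-D3(BJ)/def2-SVP in the gas phase and the energies are given in electronic energy, unless something else is named; a barrier is counted from the reactant at its lowest located minimum. For the step as optimised, the calculation yields a barrier of 43.1 kcal/mol in electronic energy above the reactant at its lowest located minimum at B3LYP-D3(BJ)/def2-SVP in the gas phase. The two sides of the arrow are related by a -20.0 kcal/mol reaction energy in electronic energy between the separate, relaxed molecules of the two sides at B3LYP-D3(BJ)/def2-SVP in the gas phase.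

The basis set is the next thing to change, with the functional kept. What do the same structures give then? This single point yields a barrier of 39.9 kcal/mol in electronic energy above the reactant at its lowest located minimum at B3LYP-D3(BJ)/def2-TZVP//B3LYP-D3(BJ)/def2-SVP in the gas phase. For the two sides, the corresponding value is a -21.4 kcal/mol reaction energy in electronic energy between the separate, relaxed molecules of the two sides at B3LYP-D3(BJ)/def2-TZVP//B3LYP-D3(BJ)/def2-SVP in the gas phase. In electronic energy in the gas phase, the change from B3LYP-D3(BJ)/def2-SVP to B3LYP-D3(BJ)/def2-TZVP//B3LYP-D3(BJ)/def2-SVP lowers the barrier, counted from the reactant at its lowest located minimum, by 3.2 kcal/mol.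

Now the basis set of the optimisation returns and a second functional takes over. What does this single point give for the same saddle point? The computed value is a barrier of 43.6 kcal/mol in electronic energy above the reactant at its lowest located minimum at PBE0-D3(BJ)/def2-SVP//B3LYP-D3(BJ)/def2-SVP in the gas phase. Between the two sides stands a -20.9 kcal/mol reaction energy in electronic energy between the separate, relaxed molecules of the two sides at PBE0-D3(BJ)/def2-SVP//B3LYP-D3(BJ)/def2-SVP in the gas phase. In electronic energy in the gas phase, the change from B3LYP-D3(BJ)/def2-SVP to PBE0-D3(BJ)/def2-SVP//B3LYP-D3(BJ)/def2-SVP moves the barrier, counted from the reactant at its lowest located minimum, by 0.5 kcal/mol, which counts as about the same.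

One further level remains, and it replaces functional and basis set at once. How high is the saddle point there? This last single point yields a barrier of 40.3 kcal/mol in electronic energy above the reactant at its lowest located minimum at ωB97X-D/def2-TZVP//B3LYP-D3(BJ)/def2-SVP in the gas phase. The two sides are related by a -21.1 kcal/mol reaction energy in electronic energy between the separate, relaxed molecules of the two sides at ωB97X-D/def2-TZVP//B3LYP-D3(BJ)/def2-SVP in the gas phase. In electronic energy in the gas phase, the change from B3LYP-D3(BJ)/def2-SVP to ωB97X-D/def2-TZVP//B3LYP-D3(BJ)/def2-SVP lowers the barrier, counted from the reactant at its lowest located minimum, by 2.9 kcal/mol.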